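`C[Se@:4](=[O:3])[CH2:1][CH2:6]C1CC1`

How much of the barrier of this elimination hangs on the one group that sits on C6?

Let us put the cyclopropyl member on the board: `C[Se@:4](=[O:3])[CH2:1][CH2:6]C1CC1>>C[Se:4][OH:3].C1CC1[CH:6]=[CH2:1]`. We read it atom by atom. Se4 carries O3 and a methyl group and is bonded to C1, C1 is bonded to C6, and C6 bears H6 and the cyclopropyl ring. Beside it we write the acetamido member: `CC(=O)N[CH2:6][CH2:1][Se@@:4](C)=[O:3]>>CC(=O)N[CH:6]=[CH2:1].C[Se:4][OH:3]`. Here C6 bears the nitrogen of the acetamido group, and the selenium end is bonded as before. Reading across the arrow, H6-O3 forms, H6-C6 breaks, C1-Se4 breaks, Se4-O3 drops to a single bond, and C6-C1 rises to a double bond. The varied group stands directly on a reacting atom: C6 gives up H6 and ends doubly bonded to C1.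

That leaves us with several open questions. Does the barrier move when this group changes, and in which direction? How do the bonds at the transition state stand in each member? Does the charge on C6 differ? And where does each reaction end?

We begin with the energies, and unless something else is named, an energy here is an electronic energy at ωB97M-V/def2-TZVP on geometries from B3LYP-D3(BJ)/def2-SVP in the gas phase, and a barrier is counted from the reactant at its lowest located minimum. In the calculation, going from the acetamido member to the cyclopropyl member lowers the barrier in electronic energy above the reactant at its lowest located minimum at ωB97M-V/def2-TZVP//B3LYP-D3(BJ)/def2-SVP in the gas phase by 2.7 kcal/mol, from 30.0 kcal/mol to 27.3 kcal/mol.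

Now we turn to the two transition states. For these structures, by bond order is meant the Wiberg bond order in the IAO basis, by charge the IAO charge, at B3LYP-D3(BJ)/def2-SVP. The group sits on C6. How do H6-C6 and H6-O3 stand against each other? H6-C6 and H6-O3 are about equally far along at the transition state of the cyclopropyl member, and at the transition state of the acetamido member, H6-C6 and H6-O3 are about equally far along. And what of the bond to selenium, C1-Se4? At the transition state of the cyclopropyl member, H6-C6 and C1-Se4 are about equally far along. Setting the two members side by side, the two members are about the same in the share of its change in bond order that H6-O3 has made, the share of its change in bond order that H6-C6 has made, the share of its change in bond order that C1-Se4 has made, the charge on H6 and the charge on O3, all at the transition state. Along the path, the transition state is central in both members.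

What about the charges on the reacting atoms? At the atom that bears the varied group, the charge on C6 at the transition state of the cyclopropyl member, -0.28 e, is more negative than that at the transition state of the acetamido member, -0.19 e. We look at the selenium end of the breaking C1-Se4 bond as well, and there the charge on Se4 at the transition state of the cyclopropyl member, 0.70 e, is more negative than that at the transition state of the acetamido member, 0.73 e.

Now we go to the far side of the arrow, where `C=CC1CC1` or `C=CNC(C)=O` leaves with `C[Se]O`. The reaction energy in electronic energy between the separate, relaxed molecules of the two sides at ωB97M-V/def2-TZVP//B3LYP-D3(BJ)/def2-SVP in the gas phase for the acetamido member, 0.6 kcal/mol, is lower than that for the cyclopropyl member, 3.7 kcal/mol.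

We close with the barriers from the method that built the geometries. The barrier in electronic energy above the reactant at its lowest located minimum at B3LYP-D3(BJ)/def2-SVP in the gas phase for the cyclopropyl member, 19.5 kcal/mol, is lower than that for the acetamido member, 22.0 kcal/mol.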